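`[CH2:4]=[S+:8][O-:7].C[C:2](C)=[CH:6]c1ncco1>>C[C:2]1(C)[O:7][S:8][CH2:4][C@@H:6]1c1ncco1`

`[CH2:4]=[S+:8][O-:7].C[C:2](C)=[CH:6]C(F)(F)F>>C[C:2]1(C)[O:7][S:8][CH2:4][C@@H:6]1C(F)(F)F`

The pair shown is made of two reactions of a single class: each time, from left to right as drawn, a 1,3-dipolar cycloaddition of a sulfine (a thiocarbonyl oxide) to an alkene.

One swap between the two: the group on C6, an oxazol-2-yl ring in the oxazol-2-yl member, a trifluoromethyl group in the trifluoromethyl member. Left-hand side, each member: two separate molecules. One is the sulfine, identical in both, with its methylene carbon C4 double-bonded to S8 and with O7 on S8; S8 carries the formal plus, O7 the formal minus. The other is the alkene: C2 with two methyl groups, double-bonded to C6, which holds one hydrogen and the varied group. Right-hand side, each member: one neutral molecule, a five-membered ring running C2, O7, S8, C4, C6 and back to C2. New on this side, for both members: C4-C6 forms and O7-C2 forms. C4-S8 drops to a single bond, and C6-C2 drops to a single bond. Nothing is gone outright; those atom pairs stay joined. Note to self on the varied group: it sits directly on C6, an atom whose bonds change, on both sides of the arrow. On the left it hangs on an alkene carbon; on the right it hangs on a ring carbon, drawn as a stereocentre, at one end of the new C4-C6 bond.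

One definition serves both members: right-hand side less left-hand side, taken between the separate, relaxed molecules of the two sides; reactants and products keep the structures optimised at B3LYP-D3(BJ)/def2-SVP, at whichever level their energy is computed; what is compared throughout is the electronic reaction energy in the gas phase; lower means more negative or less positive, and a lower member is named only where the two differ by more than 1.0 kcal/mol.

The oxazol-2-yl member's reaction energy at M06-2X/def2-TZVP amounts to -36.7 kcal/mol, the trifluoromethyl member's to -39.7 kcal/mol: a difference of 3.0 kcal/mol, and the trifluoromethyl member lies lower.

At ωB97M-V/def2-TZVP the oxazol-2-yl member shows a reaction energy of -36.3 kcal/mol, the trifluoromethyl member one of -38.6 kcal/mol; the two differ by 2.3 kcal/mol, with the trifluoromethyl member the lower.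

Run the trifluoromethyl member's reaction forwards and the oxazol-2-yl member's backwards, on paper: the energy of that exchange is the trifluoromethyl member's reaction energy less the oxazol-2-yl member's.

The step from M06-2X/def2-TZVP to ωB97M-V/def2-TZVP changes the reaction energy of the oxazol-2-yl member by +0.4 kcal/mol and that of the trifluoromethyl member by +1.1 kcal/mol; with its sign, the difference is -3.0 kcal/mol before and -2.3 kcal/mol after the change, 0.7 kcal/mol apart.

In this class, where 495 pairs of 378 reactions are counted, the median sizes are 0.6 kcal/mol for the shift of a reaction energy and 0.3 kcal/mol for the change of a difference; in eight pairs out of ten the change stays at 0.8 kcal/mol or less; for the 368 pairs that can be ranked at M06-2X/def2-TZVP, the ranking at ωB97M-V/def2-TZVP is the same in 346, reversed in none and too close to call in 22; this pair is one of the pairs counted for the class.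

Looking ahead to the next pair of this class, the difference at M06-2X/def2-TZVP is kept as the estimate at ωB97M-V/def2-TZVP, with 0.8 kcal/mol either way covering eight cases out of ten; the lower member stays the lower in 346 of 368 pairs that can be ranked; one reaction energy alone shifts by 0.6 kcal/mol in the median, at least double the 0.3 kcal/mol of a difference; the counts compare one setting with the other and give no verdict on either level.

This pair: a change of 0.7 kcal/mol in the difference, within the 0.8 kcal/mol that covers eight pairs in ten; and the trifluoromethyl member keeps the lower reaction energy from M06-2X/def2-TZVP to ωB97M-V/def2-TZVP.

How often such an estimate holds was counted on some computed cases of the class; for further cases it may hold less often.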